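Which alkene has the smaller barrier when a four-membered ring carrying a bromine and a trimethylsilyl group opens, the Z-alkene or the E-alkene?

Start with the drawings, as they are all a reader has at the outset. The Z-alkene path is `C[Si](C)(C)[C@H:5]1[C:8](=O)[CH:4]=[C:9]1Br>>C[Si](C)(C)/[CH:5]=[C:9](\Br)[CH:4]=[C:8]=O`, and the E-alkene path is `C[Si](C)(C)[C@@H:5]1[C:8](=O)[CH:4]=[C:9]1Br>>C[Si](C)(C)/[CH:5]=[C:9](/Br)[CH:4]=[C:8]=O`. The ring holds four carbons. C5 carries the trimethylsilyl group and a hydrogen, C8 is the carbonyl carbon, C4 carries a hydrogen, and C9 carries the bromine. C4 and C9 share the double bond of the ring. The two drawn reactants have the same atoms and connections and opposite handedness at C5, each the mirror image of the other. The hand drawn is arbitrary: either enantiomer can take either path.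

What has to happen? One bond is drawn as breaking: C8-C5, the link between the carbonyl carbon and the carbon that holds silicon. C8-C4 rises to a double bond, and the carbonyl end becomes a ketene. C9-C5 rises to a double bond, and C4-C9 drops to a single bond. The two paths therefore share one list of bond changes. They go by different names: the arrangement at the new double bond between C5 and C9 gives the Z-alkene on one path and the E-alkene on the other.

The drawings stop there. They give atoms and connections and carry no energies, so a careful reader has to ask for each remaining fact in turn. Where on the path does the saddle point stand? How high is each barrier? Do the two saddle points differ in how far the ring bond has gone, or in charge? And do the two open products differ in energy?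

Position along a path needs a yardstick, and so does any talk of bonds in progress: by bond order is meant the Wiberg bond order in the IAO basis, by charge the IAO charge, at B3LYP-D3(BJ)/def2-SVP. The calculation places the saddle points plainly: the transition state is central in both paths.

Heights come next, and a height means nothing without its convention: unless the sentence names something else, read every energy as electronic energy at ωB97M-V/def2-TZVP on geometries from B3LYP-D3(BJ)/def2-SVP in the gas phase and every barrier as measured from the reactant at its lowest located minimum. Now the question from the opening line can be put to the two paths directly. From the Z-alkene path to the E-alkene path the barrier in electronic energy above the reactant at its lowest located minimum at ωB97M-V/def2-TZVP//B3LYP-D3(BJ)/def2-SVP in the gas phase goes down by 3.6 kcal/mol, from 26.3 kcal/mol to 22.7 kcal/mol. With that gap in hand, the E-alkene path is favoured over the Z-alkene path, of the paths computed.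

A sceptic stops at this point and asks what lies behind the gap. Has the ring bond gone further on one path at the saddle point? Has charge gathered differently on the two carbons of that bond? The two paths are about the same in the share of its change in bond order that C8-C5 has made, the charge on C8 and the charge on C5, all at the transition state.

The open products are the next thing to check. The two alkenes differ only in the arrangement at one double bond, and the ring opening ends in each of them. How do the two steps compare from start to finish? The reaction energy in electronic energy between the reactant and the product, each at its lowest located minimum at ωB97M-V/def2-TZVP//B3LYP-D3(BJ)/def2-SVP in the gas phase on the Z-alkene path, -1.6 kcal/mol, and that on the E-alkene path, -1.0 kcal/mol, are about the same.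

One check remains, on the geometries themselves. They come with barriers of their own, and a careful reader will want those beside the figures above: the barrier in electronic energy above the reactant at its lowest located minimum at B3LYP-D3(BJ)/def2-SVP in the gas phase on the Z-alkene path, 22.5 kcal/mol, is higher than that on the E-alkene path, 19.7 kcal/mol.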